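What do the drawn structures alone settle? In `CN(C)c1c[cH:10][cH:6][cH:8][c:9]1[O:4][CH2:7][CH:5]=[CH2:3]` the ether oxygen O4 sits on ring carbon C9 and carries an allyl chain, C7 to C5 to C3. A dimethylamino group stands on the ring carbon on one side of C9, and C8, bearing only a hydrogen, stands on the other side. In `CN(C)C1=C[CH:10]=[CH:6][C@H:8]([CH2:3][CH:5]=[CH2:7])[C:9]1=[O:4]` the chain hangs from C8 by its other end. C8-C3 forms and O4-C7 breaks. C9-O4 rises to a double bond, C7-C5 rises to a double bond, and C5-C3 drops to a single bond. The saddle point holds six of the labelled atoms in a ring of chair shape.

How high would one set the climb from the drawings? The forecaster reasoned that rearrangements of this type share a common gas-phase barrier. It reasoned that the amino group should make the attacked ring carbon a better nucleophile (mistakenly, since C8 is meta to that group, whose lone pair feeds the ortho and para carbons) and loosen the breaking bond, so the barrier should come out slightly under that common value. On the energy of the step, the forecaster argued that trading a carbon-oxygen single bond for a carbonyl and a carbon-carbon bond should pay, while the ring's lost stabilization should take back a large part. The forecaster mistakenly took the amino group to be conjugated with the new carbonyl (from the α carbon its lone pair reaches the diene but not the carbonyl) and thought that this should steady the dienone, so the product was expected to lie below the reactant.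

Before any figure one has to know what is counted: barriers are counted from the reactant at its lowest located minimum; unless something else is named they are given in electronic energy, in the gas phase, at ωB97M-V/def2-TZVP//B3LYP-D3(BJ)/def2-SVP. The saddle point then stands at a barrier of 36.8 kcal/mol in electronic energy above the reactant at its lowest located minimum at ωB97M-V/def2-TZVP//B3LYP-D3(BJ)/def2-SVP in the gas phase. On the height: the blind forecast of 31.0 kcal/mol for the barrier in electronic energy above the reactant at its lowest located minimum at ωB97M-V/def2-TZVP//B3LYP-D3(BJ)/def2-SVP in the gas phase came out 5.8 kcal/mol too low. Does the starting point of the count matter? Counting along the path itself yields a barrier of 36.8 kcal/mol in electronic energy above the minimum at the reactant end of the path at ωB97M-V/def2-TZVP//B3LYP-D3(BJ)/def2-SVP in the gas phase. What do other levels make of the same geometries? Side by side, with the saddle point and the minima on both sides kept as optimised at B3LYP-D3(BJ)/def2-SVP, the barrier in electronic energy above the reactant at its lowest located minimum in the gas phase comes to 29.3 kcal/mol at B3LYP-D3(BJ)/def2-SVP, 28.0 kcal/mol at B3LYP-D3(BJ)/def2-TZVP, 37.9 kcal/mol at M06-2X/6-31G(d), 36.6 kcal/mol at ωB97X-D/def2-TZVP and 36.8 kcal/mol at ωB97M-V/def2-TZVP. Against the geometry's own level, going from B3LYP-D3(BJ)/def2-SVP to M06-2X/6-31G(d)//B3LYP-D3(BJ)/def2-SVP, in electronic energy in the gas phase, raises the barrier, counted from the reactant at its lowest located minimum, by 8.6 kcal/mol. What remains is the balance between the two sides, for which the calculation finds a 5.7 kcal/mol reaction energy in electronic energy between the separate, relaxed molecules of the two sides at ωB97M-V/def2-TZVP//B3LYP-D3(BJ)/def2-SVP in the gas phase. The blind forecast of -6.0 kcal/mol for the reaction energy in electronic energy between the separate, relaxed molecules of the two sides at ωB97M-V/def2-TZVP//B3LYP-D3(BJ)/def2-SVP in the gas phase came out 11.7 kcal/mol too low.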